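One partner is `Brc1ccc([C:1]([CH:7]=[C:5]=[O:9])=[O:6])cc1`. Its carbonyl carbon C1 carries a bromophenyl ring and the carbonyl oxygen O6. Next to C1 sits C7, which holds one hydrogen and is double-bonded to the ketene carbon C5, and C5 in turn carries the ketene oxygen O9. The ketene unit is thus a chain of three atoms, C7, C5 and O9, with two double bonds meeting at C5. The bromine sits on the benzene ring, opposite the carbon joined to C1.

The other partner is `CO[C:3]#[CH:4]`, a terminal alkyne. C3 carries a methoxy group, and C4, the other alkyne carbon, carries one hydrogen.

Reading along the ketene partner, O6, C1, C7 and C5 make a run of four atoms, with oxygen at one end and carbon at the other. The alkyne offers two neighbouring carbons, C3 and C4. Joining the ends of that run to those two carbons closes a ring.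

The product as drawn is `CO[c:3]1[o:6][c:1](-c2ccc(Br)cc2)[cH:7][c:5](=[O:9])[cH:4]1`. Its ring has six members, five carbons and one oxygen. Walk round it from O6: C1 with the bromophenyl group, C7 with its hydrogen, C5 with O9 as a ring ketone, C4 with its hydrogen, C3 with the methoxy group, and back to O6. So the oxygen O6 ends up on the methoxy-bearing carbon, and the ketene carbon C5 ends up on the carbon with the hydrogen.

Nothing leaves: every atom of the two partners is in the product. Neither partner bears a formal charge as drawn, and neither does the product. The bromine and the methoxy group stay where they are.

Each number in a solvent rests on single points at the gas-phase geometries, in electronic energy at B3LYP-D3(BJ)/def2-SVP, and is set against the gas phase; the barrier is counted from the complex of the two partners; up to 0.5 kcal/mol counts as about the same. The calculation gives this step a barrier of 9.2 kcal/mol in the gas phase. For acetonitrile, the conductor-like model raises the barrier by 1.1 kcal/mol; SMD raises it by 1.1 kcal/mol. For toluene, the conductor-like model raises the barrier by 0.6 kcal/mol; SMD raises it by 0.2 kcal/mol: the second counts as about the same as in the gas phase. Between the two solvents in the conductor-like model the barrier differs by 0.5 kcal/mol, which counts as about the same. Charges are IAO charges. The labelled atoms are the carbonyl carbon C1 and its oxygen O6, the ketene atoms C7, C5 and O9, and the alkyne carbons C3 and C4: O6-C3 and C5-C4 form, C1-C7 rises to a double bond, O6-C1 and C7-C5 drop to single bonds, and C3-C4 drops to a double bond. At the transition state the labelled atoms bear about as much charge, signs aside, as at the reactant end of the path. In every 100 steps computed alike whose labelled atoms bear about as much charge, signs aside, at the transition state, acetonitrile in the conductor-like model lowers the barrier in 46, raises it in 18 and leaves it about the same in 36: this step belongs to the 18 with the higher barrier; in SMD acetonitrile raises this step's barrier.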